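Question: which bonds does the step `COC(=O)[C@:1]12O[C@H:5]([CH:7]=[CH:8]1)[C:6](C(F)(F)F)=[C:3]2C(F)(F)F>>COC(=O)[c:1]1o[cH:5][c:6](C(F)(F)F)[c:3]1C(F)(F)F.[CH:8]#[CH:7]` change, between which atoms, and where does this step stand within its class?

C1 carries the ester group, bound through its carbonyl carbon, and no hydrogen. C5, joined to C1 through the ring oxygen, carries one hydrogen. C7 and C8 carry one hydrogen each and no other group. C3 stands next to C1 and C6 stands next to C5, and each of these two carbons carries a trifluoromethyl group. The step drawn here, read from left to right, is a retro-Diels-Alder loss of an alkyne from a 7-oxanorbornadiene to a furan.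

On the reactant side, `COC(=O)[C@@:1]12[CH:8]=[CH:7][C@@H:5](O1)[C:6](C(F)(F)F)=[C:3]2C(F)(F)F` is a bicycle: a six-membered carbon ring runs through C1, C8, C7, C5, C6 and C3, and the oxygen bridges C1 and C5. It has two carbon-carbon double bonds, one between C7 and C8 and one between C3 and C6. On the product side stand two molecules. `COC(=O)[c:1]1o[cH:5][c:6](C(F)(F)F)[c:3]1C(F)(F)F` is the furan, a five-membered ring of the oxygen with C1, C3, C6 and C5. `[CH:8]#[CH:7]` is ethyne, whose two carbons are C7 and C8.

Two bonds break, C1-C8 and C5-C7, and no pair of atoms that is apart in the reactant is bonded in the products. C1 and C5, each bonded to four atoms in the reactant, are each bonded to three atoms in the furan. With the furan drawn in alternating bonds, C1-C3 rises to a double bond, C6-C5 rises to a double bond, and C3-C6 drops to a single bond. C7-C8 becomes the triple bond of the ethyne.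

The comparison is of electronic energies in the gas phase; each reaction energy is taken between the separate, relaxed molecules of the two sides; one set of geometries, optimised at B3LYP-D3(BJ)/def2-SVP, serves both levels. The reaction energy of this step is 10.4 kcal/mol at M06-2X/def2-TZVP, 15.5 kcal/mol at ωB97M-V/def2-TZVP, a shift of +5.1 kcal/mol. Over 242 counted steps of this class, the shift has its median at +4.5 kcal/mol; +3.7 kcal/mol to +5.5 kcal/mol holds eight of ten; this step is among those counted and lies inside that span. With a further step of this class in hand, the estimate of the reaction energy at ωB97M-V/def2-TZVP is the value at M06-2X/def2-TZVP plus 4.5 kcal/mol, allowing 1.0 kcal/mol, that span's farthest reach from its median; that margin is on the change of level alone. This step by the rule: 10.4 kcal/mol plus 4.5 kcal/mol comes to 14.9 kcal/mol; the value computed at ωB97M-V/def2-TZVP is 15.5 kcal/mol; the difference, 0.6 kcal/mol, is inside the margin.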